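Two new bonds to hydrogen have to be made and two old ones broken in `CCO[C:12]1=[CH:4][CH:13]=[C:10](C)[CH2:8][CH2:7]1.Cl[C:11]#[CH:5]>>CCO[c:12]1[cH:4][cH:13][c:10](C)[cH:8][cH:7]1.Cl[CH:11]=[CH2:5]`: H8-C5 and H7-C11 form, while H8-C8 and C7-H7 break. The step drawn here, read from left to right, is a transfer of two hydrogens from a cyclohexadiene to an alkyne, drawn as one step.

The six-membered ring of `CCO[C:12]1=[CH:4][CH:13]=[C:10](C)[CH2:8][CH2:7]1` holds two double bonds, C12-C4 and C13-C10, linked through C4-C13, and its two remaining ring atoms, C7 and C8, are neighbours that each carry the hydrogen to be lost. C12 bears the ethoxy group and C10 the methyl group. In `[CH:5]#[C:11]Cl`, C11 bears the chlorine and C5 a hydrogen of its own. H7 ends on C11 and the former H8 on C5, so both hydrogens arrive at the two ends of one triple bond, and C5-C11 is a double bond in `C=CCl`. The ring of `CCO[c:12]1[cH:4][cH:13][c:10](C)[cH:8][cH:7]1` is a benzene ring, and C8-C7 gains double-bond character.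

How high is the saddle point of this transfer, and above what? How far does the number move when the starting point, the level of theory or the medium is changed?

For the energies, unless something else is named, an energy here is an electronic energy at ωB97M-V/def2-TZVP on geometries from B3LYP-D3(BJ)/def2-SVP in the gas phase and a barrier is counted from the separated molecules. The calculation gives a barrier that comes to 34.4 kcal/mol above the separated molecules, in electronic energy at ωB97M-V/def2-TZVP//B3LYP-D3(BJ)/def2-SVP in the gas phase.

Where does the count begin? The separated molecules are one zero. The minimum at the reactant end of the path, where the two molecules sit as a complex, is another. For the same saddle point, the calculation finds a barrier that comes to 36.1 kcal/mol above the complex of the two partners, in electronic energy at ωB97M-V/def2-TZVP//B3LYP-D3(BJ)/def2-SVP in the gas phase. The gap between the two zeros can also be read at the level of the geometries themselves. Counted from the complex of the two partners the barrier in electronic energy at B3LYP-D3(BJ)/def2-SVP in the gas phase is 3.6 kcal/mol higher than counted from the separated molecules. Keep basis-set superposition in mind: with a double-zeta basis, partners that sit close use each other's basis functions, so the complex and the saddle point both come out a few kcal/mol too low relative to the separated molecules.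

What happens when the structures stay as they are and the method around them is exchanged? On the geometries optimised at B3LYP-D3(BJ)/def2-SVP, the saddle point's and those of the minima on both sides, the barrier in electronic energy above the separated molecules in the gas phase comes to 22.8 kcal/mol at B3LYP-D3(BJ)/def2-SVP, 26.9 kcal/mol at B3LYP-D3(BJ)/def2-TZVP, 28.6 kcal/mol at ωB97X-D/def2-SVP and 34.4 kcal/mol at ωB97M-V/def2-TZVP. Each of two steps away from the geometry's own level can be taken on its own. Going from B3LYP-D3(BJ)/def2-SVP to B3LYP-D3(BJ)/def2-TZVP//B3LYP-D3(BJ)/def2-SVP, in electronic energy in the gas phase, raises the barrier, counted from the separated molecules, by 4.1 kcal/mol. In the second comparison, going from B3LYP-D3(BJ)/def2-SVP to ωB97X-D/def2-SVP//B3LYP-D3(BJ)/def2-SVP, in electronic energy in the gas phase, raises the barrier, counted from the separated molecules, by 5.8 kcal/mol.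

The continuum media come last, two models for each of two solvents. Going from the gas phase to a conductor-like polarizable continuum model of acetonitrile at B3LYP-D3(BJ)/def2-SVP, in electronic energy, moves the barrier, counted from the separated molecules, by 0.4 kcal/mol: the two values count as about the same. With the second model of that solvent, going from the gas phase to the SMD (solvation model based on density) continuum model of acetonitrile at B3LYP-D3(BJ)/def2-SVP, in electronic energy, moves the barrier, counted from the separated molecules, by 0.3 kcal/mol: the two values count as about the same. For the other solvent, going from the gas phase to a conductor-like polarizable continuum model of toluene at B3LYP-D3(BJ)/def2-SVP, in electronic energy, moves the barrier, counted from the separated molecules, by 0.2 kcal/mol: the two values count as about the same. Its second model remains: going from the gas phase to the SMD (solvation model based on density) continuum model of toluene at B3LYP-D3(BJ)/def2-SVP, in electronic energy, moves the barrier, counted from the separated molecules, by 0.5 kcal/mol: the two values count as about the same.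

Where does the step lead? The path has a -54.5 kcal/mol reaction energy between the minima at the two ends of the path, in electronic energy at ωB97M-V/def2-TZVP//B3LYP-D3(BJ)/def2-SVP in the gas phase. The calculation also finds a -58.4 kcal/mol reaction energy between the minima at the two ends of the path, in electronic energy at B3LYP-D3(BJ)/def2-SVP in the gas phase.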